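Question: how does the rearrangement of `C=C(C)OC/C=C/C(C)=O` to `C=C[C@@H](CC(C)=O)C(C)=O` run along its path, where does the transition state lie, and in what sequence do the two main bonds change?

The labelled reaction is `CC(=O)/[CH:5]=[CH:7]/[CH2:9][O:4][C:2](C)=[CH2:1]>>CC(=O)[C@H:5]([CH2:1][C:2](C)=[O:4])[CH:7]=[CH2:9]`. As drawn, the reactant is an allyl vinyl ether. C1 is a terminal methylene carbon, doubly bonded to C2. C2 carries a methyl group and the ether oxygen O4. O4 is bonded to the methylene carbon C9, which is joined to C7, and C7 is doubly bonded to C5. C5 bears an acetyl group. Going to the product, C1-C5 forms and O4-C9 breaks. C2-O4 rises to a double bond, and so a ketone appears in place of the enol ether. C9-C7 rises to a double bond, giving a vinyl group on C5. C1-C2 drops to a single bond, and C7-C5 drops to a single bond. C5 becomes a stereocentre. At the transition state the reacting atoms form a ring of six atoms in a boat shape, with the carbonyl of the acetyl group on C5 s-cis to the reacting C7-C5 double bond.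

From the structures alone, the forecaster reasoned that the methyl group on C2 and the ether oxygen would push electron density toward C1. It reasoned that the acetyl group on C5 would take up density at the allyl end, so the carbon-oxygen bond should loosen further than the new carbon-carbon bond tightens. For the height of the barrier, the forecaster thought that the acetyl and methyl groups would help somewhat, but it expected the boat shape to cost more than they give back. The forecaster pictured a single event through one transition state, with no intermediate and no plateau, and it judged that this transition state would sit midway between reactant and product.

Now the path itself, from the reactant end. For the energies, energies are given in electronic energy at B3LYP-D3(BJ)/def2-SVP in the gas phase, unless something else is named, and a barrier is counted from the minimum at the reactant end of the path. For the bonds, the bond orders are of Wiberg's kind, in the IAO basis and the charges are IAO charges. The place to begin is the two ends of the six-atom chain and the ether link: 2% into the stretch of the path in which the bonds change, the electronic energy at B3LYP-D3(BJ)/def2-SVP in the gas phase stands at 15.6 kcal/mol above the minimum at the reactant end of the path; C1-C5 is 2.78 Å long (bond order 0.03), O4-C9 is 1.48 Å long (0.88). The top of the climb comes next, and the calculation finds a 28.3 kcal/mol barrier in electronic energy above the minimum at the reactant end of the path at B3LYP-D3(BJ)/def2-SVP in the gas phase. Beside it, on the same geometry, stands a 35.0 kcal/mol barrier in electronic energy above the minimum at the reactant end of the path at ωB97M-V/def2-TZVP//B3LYP-D3(BJ)/def2-SVP in the gas phase. On the height, the blind forecast of 32.0 kcal/mol for the barrier in electronic energy above the minimum at the reactant end of the path at B3LYP-D3(BJ)/def2-SVP in the gas phase was 3.7 kcal/mol too high. As for the place of the saddle point on the path, the transition state comes at 40% of the stretch of the path in which the bonds change. The blind forecast that the transition state would be central holds: judged by how far the bond changes have come, the transition state is central.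

Which of the two bonds is further along? The two midpoints tell it: O4-C9 reaches half of its change at 35% of the stretch of the path in which the bonds change, and C1-C5 reaches half of its change at 58% of that stretch. Concerning the sequence: the blind forecast that O4-C9 would change before C1-C5 along the path holds: along the path C1-C5 lags behind O4-C9.

Beyond the top, the thing to look at is the distance between C1 and C5 and what remains between O4 and C9: 75% into the stretch of the path in which the bonds change, the electronic energy at B3LYP-D3(BJ)/def2-SVP in the gas phase stands at 14.9 kcal/mol above the minimum at the reactant end of the path; C1-C5 is 2.00 Å long (bond order 0.70), O4-C9 is 2.33 Å long (0.07). What is left to ask is the form of the profile as a whole, and there the blind forecast that the path would run in one stage holds: the path runs in one stage.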